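`N#Cc1cccc(-c2cn[c:9]([N:5]=[N+:8]=[N-:7])[n:6]c2)c1`

What does the azide group on this pyrimidine do in this step, and how high is its barrier?

Let us start with the drawing and read it atom by atom. C9 is a carbon of the pyrimidine ring. It carries the azide group through N5, and it has a ring nitrogen on either side, N6 on one side and an unlabelled nitrogen on the other. Across the ring from C9 stands the ring carbon that bears the phenyl group, and that phenyl group has a cyano group at a meta position. None of those atoms carries a label, so the phenyl and cyano groups stay as they are through the step. The azide chain runs from N5 through N8 to N7, with a positive formal charge drawn on N8 and a negative one on the end atom N7. Now the whole step as drawn, with the reacting atoms labelled: `N#Cc1cccc(-c2cn[c:9]([N:5]=[N+:8]=[N-:7])[n:6]c2)c1>>N#Cc1cccc(-c2cn[c:9]3[n:5][n:8][n:7][n:6]3c2)c1`.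

Compare the two sides. On the left, N7 is the free end of a chain; on the right, N7 is bonded to N6. Count along the path from N7 through N8, N5 and C9 to N6: that makes five atoms, and a bond between the two ends closes a five-membered ring, so N6-N7 is the new bond. The ring holds one carbon and four nitrogens, a tetrazole, and it shares C9 and N6 with the pyrimidine ring. C9-N5, drawn single on the left, gains double-bond character on the right. The drawing shows no bond broken, the formal charges of the azide are gone, and the atoms are the same on both sides, so this is a ring closure within one molecule. The unlabelled nitrogen beside C9 is equivalent to N6 as drawn, so closure on that side leads to the same product.

How high is the barrier for this closure, and how far does it differ from one setting to another?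

No structure was relaxed in a solvent: each number there rests on single points at the gas-phase geometries and is set against the gas phase; energies are electronic, at B3LYP-D3(BJ)/def2-SVP, the barrier counted from the minimum at the reactant end of the path; 0.5 kcal/mol or less counts as about the same.

The calculation finds a barrier of 25.2 kcal/mol in the gas phase.

With the conductor-like model, acetonitrile lowers the barrier by 2.2 kcal/mol; toluene lowers it by 1.1 kcal/mol.

With SMD, acetonitrile lowers the barrier by 3.2 kcal/mol; toluene lowers it by 1.7 kcal/mol.

For acetonitrile SMD leaves the barrier 1.0 kcal/mol below the conductor-like model's, the larger of the two gaps between the models.

The charges are IAO charges.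

The labelled atoms are C9 and N6 of the pyrimidine ring and N5, N8 and N7 of the azide chain, and the bonds that change at them are N6-N7, which forms, C9-N5, which gains double-bond character, N5-N8, which loses double-bond character, and N8-N7.

The labelled atoms bear 0.38 e less charge, whatever its sign, at the transition state than at the reactant end of the path.

In every 100 steps computed alike whose labelled atoms bear over 0.10 e less charge, signs aside, at the transition state, acetonitrile in the conductor-like model lowers the barrier in 31, raises it in 34 and leaves it about the same in 35: this step belongs to the 31 with the lower barrier; in SMD acetonitrile lowers this step's barrier.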